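Draw the two amides side by side, `C[C:5](=[O:4])[N:3](C)[Si:1](C)(C)c1ccoc1` and `C[C:5](=[O:4])[N:3](C)[Si:1](C)(C)C1OCCO1`, and the common part is plain to read. Each has an acetyl group on N3, a methyl group on that same nitrogen, and a silicon, Si1, bound to N3 and carrying two methyl groups of its own. The third group on Si1 is the one change: a 3-furyl ring in one member and a 1,3-dioxolan-2-yl ring in the other. Both rings are attached through carbon. The step for the 3-furyl member is `C[C:5](=[O:4])[N:3](C)[Si:1](C)(C)c1ccoc1>>C/[C:5]([O:4][Si:1](C)(C)c1ccoc1)=[N:3]\C`, and the other member makes the same move. Silicon walks from nitrogen to the carbonyl oxygen: Si1-O4 forms, Si1-N3 breaks, N3-C5 rises to a double bond and C5-O4 drops to a single bond. So the varied group sits directly on an atom that gains one bond and loses another.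

What would a chemist guess from the drawing alone? The forecaster reasoned that the 1,3-dioxolan-2-yl group would pull strongly on silicon through its two oxygens. It thought that this pull would help silicon take on extra electron density at the transition state. The 3-furyl group was expected to pull less, with its ring oxygen set further off. The forecaster expected the flat furyl ring to give the transition state some stabilizing help. The forecaster concluded that the 1,3-dioxolan-2-yl member would have the lower barrier, and it expected the margin to be small.

Energies are given in electronic energy at ωB97M-V/def2-TZVP//B3LYP-D3(BJ)/def2-SVP in the gas phase, unless something else is named, and a barrier is counted from the reactant at its lowest located minimum. The blind forecast that the 1,3-dioxolan-2-yl member would have the lower barrier holds: the barrier in electronic energy above the reactant at its lowest located minimum at ωB97M-V/def2-TZVP//B3LYP-D3(BJ)/def2-SVP in the gas phase for the 3-furyl member, 15.7 kcal/mol, is higher than that for the 1,3-dioxolan-2-yl member, 14.4 kcal/mol. As for the size of the gap, the blind forecast of 1.5 kcal/mol for the gap by which the 1,3-dioxolan-2-yl member would lie below the other, both barriers taken in electronic energy above the reactant at its lowest located minimum at ωB97M-V/def2-TZVP//B3LYP-D3(BJ)/def2-SVP in the gas phase, came out 0.2 kcal/mol too large, which counts as a hit. Taken from one member to the other, the barrier in electronic energy above the reactant at its lowest located minimum at ωB97M-V/def2-TZVP//B3LYP-D3(BJ)/def2-SVP in the gas phase of the 1,3-dioxolan-2-yl member lies 1.3 kcal/mol below that of the 3-furyl member.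

The next place to look is the transition state of each member. The group stands on Si1. The bonds to ask about are then Si1-O4, the one silicon is reaching for, and Si1-N3, the one it is letting go. By bond order is meant the Wiberg bond order in the IAO basis, at B3LYP-D3(BJ)/def2-SVP. Bond by bond, and for how evenly the two change, the two members are about the same in the mean share of their change in bond order that the two forming and breaking bonds have made, the share of its change in bond order that Si1-O4 has made, the share of its change in bond order that Si1-N3 has made and the synchronicity, all at the transition state. On where the saddle point sits along the path, the transition state is central in both members.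

Now the far end of the step, with silicon on oxygen in `C/N=C(\C)O[Si](C)(C)c1ccoc1` and `C/N=C(\C)O[Si](C)(C)C1OCCO1`. Between amide and product, the reaction energy in electronic energy between the separate, relaxed molecules of the two sides at ωB97M-V/def2-TZVP//B3LYP-D3(BJ)/def2-SVP in the gas phase for the 3-furyl member, 3.2 kcal/mol, and that for the 1,3-dioxolan-2-yl member, 3.6 kcal/mol, are about the same. For a second reading of the two barriers, the barrier in electronic energy above the reactant at its lowest located minimum at B3LYP-D3(BJ)/def2-SVP in the gas phase for the 3-furyl member, 18.3 kcal/mol, is higher than that for the 1,3-dioxolan-2-yl member, 16.8 kcal/mol.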